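`CCO/[CH:4]=[CH:8]/[CH2:3][O:9][C:7](C)=[CH2:5]`

Look at the ring of atoms in which the bonds change: O9, C3, C8, C4, C5 and C7. You can trace five of its links in the reactant `CCO/[CH:4]=[CH:8]/[CH2:3][O:9][C:7](C)=[CH2:5]`. C7 carries a methyl group and the methylene end C5, and it is tied through O9 to C3. Beyond C3 come C8 and C4, and C4 bears the ethoxy group. What closes the loop? The two carbon ends, C5 and C4, which are joined in the product `CCO[C@H:4]([CH2:5][C:7](C)=[O:9])[CH:8]=[CH2:3]`.

Now read the changes off the two drawings. C5-C4 forms. O9-C3 breaks. C7-O9 rises to a double bond, and you get the ketone. C3-C8 rises to a double bond, and you get the vinyl group. C5-C7 drops to a single bond, and C8-C4 drops to a single bond. At the saddle point the reacting atoms form a ring of six atoms, and its shape is a chair.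

How high is the climb to that chair? A barrier is always a barrier at some level. Here is the convention: unless something else is named, an energy here is an electronic energy at B3LYP-D3(BJ)/def2-SVP in the gas phase, and a barrier is counted from the reactant at its lowest located minimum. That is also the level at which the saddle point and the minima on both sides were optimised; every other level here is a single point on those structures. For the climb the calculation finds a 26.8 kcal/mol barrier in electronic energy above the reactant at its lowest located minimum at B3LYP-D3(BJ)/def2-SVP in the gas phase. And what does the step return? The two sides are separated by a -15.4 kcal/mol reaction energy in electronic energy between the separate, relaxed molecules of the two sides at B3LYP-D3(BJ)/def2-SVP in the gas phase.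

What happens to these two numbers when you keep the structures and change the level? Take the other basis set under the same functional name. There you read a 25.4 kcal/mol barrier in electronic energy above the reactant at its lowest located minimum at B3LYP-D3(BJ)/6-31G(d)//B3LYP-D3(BJ)/def2-SVP in the gas phase. Against the starting level, going from B3LYP-D3(BJ)/def2-SVP to B3LYP-D3(BJ)/6-31G(d)//B3LYP-D3(BJ)/def2-SVP, in electronic energy in the gas phase, lowers the barrier, counted from the reactant at its lowest located minimum, by 1.4 kcal/mol. The step itself comes with a -16.2 kcal/mol reaction energy in electronic energy between the separate, relaxed molecules of the two sides at B3LYP-D3(BJ)/6-31G(d)//B3LYP-D3(BJ)/def2-SVP in the gas phase.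

Then turn to the third level. Here the computed value for the step is a -14.6 kcal/mol reaction energy in electronic energy between the separate, relaxed molecules of the two sides at PBE0-D3(BJ)/def2-TZVP//B3LYP-D3(BJ)/def2-SVP in the gas phase. The climb comes out as a 29.2 kcal/mol barrier in electronic energy above the reactant at its lowest located minimum at PBE0-D3(BJ)/def2-TZVP//B3LYP-D3(BJ)/def2-SVP in the gas phase. Which way is that from where you started? In the calculation, going from B3LYP-D3(BJ)/def2-SVP to PBE0-D3(BJ)/def2-TZVP//B3LYP-D3(BJ)/def2-SVP, in electronic energy in the gas phase, raises the barrier, counted from the reactant at its lowest located minimum, by 2.4 kcal/mol.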